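I start at the reactant end of the path, with the two partners as drawn. The step is `C[N+:1](=[CH2:4])[N-:8]C(=O)C(F)(F)F.C[CH:2]=[CH2:5]>>C[N:1]1[CH2:4][CH2:5][C@H:2](C)[N:8]1C(=O)C(F)(F)F`. The step drawn here, read from left to right, is a 1,3-dipolar cycloaddition of an azomethine imine to an alkene.

Now I read the left side. N1 has three neighbours: a methyl group, C4 and N8. It carries the positive charge and holds C4, a methylene end, by a double bond. N8 sits on N1, carries the negative charge and bears a carbonyl group, and that carbonyl carbon holds a trifluoromethyl group. The other partner is small. C2 and C5 share its double bond, C2 carries a methyl group, and C5 is a methylene end.

Next I read the right side. C4 is now joined to C5, and N8 is now joined to C2. Two bonds form, then: C4-C5 and N8-C2. C4-N1 drops to a single bond. C5-C2 drops to a single bond as well. The formal charges are gone on this side. The drawn product has a ring of five atoms. Walking round it, I meet N1, C4, C5, C2 and N8. The methyl group stays on C2, and C2 is now a stereocentre. The other methyl group stays on N1, and the carbonyl group stays on N8.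

The transition state on this path has the endo shape. I need my conventions in place now. Unless something else is named, an energy here is an electronic energy at B3LYP-D3(BJ)/def2-SVP in the gas phase and a barrier is counted from the complex of the two partners. The bond orders are of Wiberg's kind, in the IAO basis.

Where does the transition state lie? In the calculation, the transition state comes at 41% of the stretch of the path in which the bonds change. I check C4-C5 and N8-C2 on the computed path: 41% into the stretch of the path in which the bonds change, the electronic energy at B3LYP-D3(BJ)/def2-SVP in the gas phase stands at 8.7 kcal/mol above the complex of the two partners; C4-C5 is 2.17 Å long (bond order 0.38), N8-C2 is 2.38 Å long (0.23).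

How high is the climb to that point? The climb comes out as a barrier of 8.7 kcal/mol in electronic energy above the complex of the two partners at B3LYP-D3(BJ)/def2-SVP in the gas phase. Beside it I set a barrier of 12.3 kcal/mol in electronic energy above the complex of the two partners at ωB97M-V/def2-TZVP//B3LYP-D3(BJ)/def2-SVP in the gas phase.

How far have the forming bonds come at the transition state? At the transition state the two forming bonds stand, on average, at 31% of their change in bond order; under 40% counts as early and over 60% as late, so it is early; the per cent of the stretch measures something else, the place on the way. I note the profile as well: the path runs in one stage.

What do C4-C5 and N8-C2 look like at the far side of the stretch? 99% into the stretch of the path in which the bonds change, the electronic energy at B3LYP-D3(BJ)/def2-SVP in the gas phase stands at 28.5 kcal/mol below the complex of the two partners; C4-C5 is 1.55 Å long (bond order 0.98), N8-C2 is 1.66 Å long (0.85).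

At 99% of that stretch the path is not yet at its end: the energy there lies 9.4 kcal/mol above the minimum at the product end of the path. The calculation gives a reaction energy that comes to -37.9 kcal/mol in electronic energy between the minima at the two ends of the path at B3LYP-D3(BJ)/def2-SVP in the gas phase.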